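The question is which bonds change in one step within a single molecule, and how high its barrier stands. In the reactant of `[H]/[N:5]=[CH:7]/C[C:6](C)([C:1]#C)[OH:2]>>C#[C:1][CH:7](C[C:6](C)=[O:2])[NH2:5]`, C6 carries four groups: a methyl group, the hydroxyl group of O2 and H2, the ethynyl group attached through C1, and a methylene group. That methylene group links C6 to C7, and C7 bears one hydrogen and a double bond to N5, which bears a hydrogen of its own. The reactant is therefore an open chain with a tertiary alcohol at one end of the methylene group and an imine at the other. What is called its class here: steps of two public data sets, computed anew, whose bonds form, break and change in order between the same elements and in the same pattern as this one's.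

Two bonds break: C6-C1, which ties the ethynyl group to the alcohol carbon, and O2-H2, the bond of the hydroxyl group. Two bonds form: C7-C1, which attaches the same ethynyl group to the imine carbon, and N5-H2, which places H2 on the imine nitrogen. C6-O2 rises to a double bond, and C7-N5 drops to a single bond. The carbon-carbon triple bond at C1 is drawn the same on both sides, and the methylene group still links C6 and C7. At the saddle point the reacting atoms C1, C6, O2, H2, N5 and C7 form a ring of six atoms. In the product, an open chain again, C6 is a ketone carbon that keeps its methyl group, and C7 bears the ethynyl group, an amino group around N5 and one hydrogen.

Geometries from B3LYP-D3(BJ)/def2-SVP; on them electronic energies in the gas phase, barriers from the minimum at the reactant end of the path. The barrier of this step: 52.9 kcal/mol at M06-2X/def2-TZVP; 51.1 kcal/mol at ωB97M-V/def2-TZVP; the move, -1.8 kcal/mol. Of its class 31 steps are computed alike: for them that move has a median of -0.4 kcal/mol, and eight of ten lie between -1.3 kcal/mol and +0.8 kcal/mol: this step lies under the lower end of that span. The class's median move, -0.4 kcal/mol, is small: what counts on a next step of this class computed alike is the allowance: the barrier at M06-2X/def2-TZVP with the median added came within 1.2 kcal/mol of the barrier at ωB97M-V/def2-TZVP in eight of ten or more of these steps. On this step itself 52.9 kcal/mol with the median added gives 52.5 kcal/mol, 1.4 kcal/mol from the 51.1 kcal/mol at ωB97M-V/def2-TZVP: outside that allowance; without the median added the miss is 1.8 kcal/mol; this step is one of the 31 steps counted.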